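The bonds to be made and broken are read from the labelled reaction `C1CC1[C:2]([CH:4]=[CH2:5])=[O:9].C1C[CH:7]=[CH:3]1>>C1CC1[C:2]1=[CH:4][CH2:5][C@H:3]2CC[C@H:7]2[O:9]1`. The step drawn here, read from left to right, is a hetero-Diels-Alder reaction of a heterodiene with an alkene. Two bonds have to be made, C5-C3 and O9-C7, and no bond is broken outright: each remaining change is a change of bond order. The heterodiene `[CH2:5]=[CH:4][C:2](=[O:9])C1CC1` is cyclopropyl vinyl ketone. Its reacting chain runs O9, C2, C4, C5: O9 is the carbonyl oxygen, C2 the carbonyl carbon, C4 the inner vinyl carbon with one hydrogen, and C5 the terminal methylene carbon. C2 also carries the cyclopropyl group, a three-membered ring joined to it by a single bond. The alkene `[CH:7]1=[CH:3]CC1` is cyclobutene: C3 and C7 are the two ring carbons of the double bond, each with one hydrogen, and the other two ring atoms are methylene groups. C5 of the heterodiene bonds to C3 of the alkene, and O9 bonds to C7. C2-O9 drops to a single bond, C5-C4 drops to a single bond, C4-C2 rises to a double bond, and C3-C7 drops to a single bond. At the saddle point the six reacting atoms form a ring, and the transition state is exo. The product `[CH:4]1=[C:2](C2CC2)[O:9][C@@H:7]2CC[C@@H:3]2[CH2:5]1` contains one new ring, six-membered and holding one oxygen, fused to the four-membered ring at C3-C7; C2 now bears O9, the cyclopropyl group and the double bond to C4, and C3 and C7 are new stereocentres. Both barriers are electronic energies in the gas phase, counted from the separated molecules, on geometries from B3LYP-D3(BJ)/def2-SVP. At B3LYP/def2-SVP this step's barrier is 22.0 kcal/mol, at B3LYP-D3(BJ)/def2-SVP 14.9 kcal/mol: a move by -7.1 kcal/mol. For that change the class's median is -7.4 kcal/mol over 153 steps computed alike; eight of ten lie between -8.5 kcal/mol and -6.5 kcal/mol; this step lies inside that span. The barrier at B3LYP/def2-SVP with the class's median added came within 1.1 kcal/mol of the barrier at B3LYP-D3(BJ)/def2-SVP in eight of ten or more of these steps: allow for as much on a next step of the class. For this step the sum is 14.6 kcal/mol and the barrier at B3LYP-D3(BJ)/def2-SVP 14.9 kcal/mol: 0.3 kcal/mol apart, within the allowance.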